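`c1ccc([CH2:4][S:6][S@@:9](C2OCCO2)=[O:1])cc1`

C4 carries a phenyl ring and two hydrogens, one of them H4, and it is bonded to the sulfur S6, so a benzyl group sits on S6. S6 is tied to a second sulfur, S9, and S9 holds the oxygen O1. That second sulfur also bears a ring of five atoms, two of them oxygen, through the ring carbon that stands between those two oxygens. The whole change as drawn is `c1ccc([CH2:4][S:6][S@@:9](C2OCCO2)=[O:1])cc1>>C1COC([S:9][OH:1])O1.c1ccc([CH:4]=[S:6])cc1`. On the right-hand side, H4 has moved from C4 to O1, and S6 and S9 have parted. The step drawn here, read from left to right, is a syn elimination of a thiosulfinate over five centres, giving a thiocarbonyl compound and a sulfenic acid.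

Going through the drawing bond by bond: H4-O1 forms, H4-C4 breaks, S6-S9 breaks, S9-O1 drops to a single bond, and C4-S6 rises to a double bond. The phenyl ring stays on C4, and the ring with its two oxygens stays on S9, which now carries O1 with the former H4 on it.

What I want to know is plain. How high is the barrier to this step, what energy separates the two sides, and how far do those numbers differ from one level of theory to another? The saddle point and the minima on both sides were optimised at B3LYP-D3(BJ)/def2-SVP in the gas phase, and every other level here is a single point on those structures. Energies are given in electronic energy at B3LYP-D3(BJ)/def2-SVP in the gas phase and a barrier is counted from the reactant at its lowest located minimum, unless something else is named.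

On its home ground the step has to clear a barrier of 16.0 kcal/mol in electronic energy above the reactant at its lowest located minimum at B3LYP-D3(BJ)/def2-SVP in the gas phase. From reactant to products the calculation arrives at a reaction energy that comes to 12.8 kcal/mol in electronic energy between the separate, relaxed molecules of the two sides at B3LYP-D3(BJ)/def2-SVP in the gas phase.

Now take the same structures once more. The step has to clear a barrier of 19.4 kcal/mol in electronic energy above the reactant at its lowest located minimum at ωB97X-D/def2-SVP//B3LYP-D3(BJ)/def2-SVP in the gas phase. Between reactant and products stands a reaction energy that comes to 10.3 kcal/mol in electronic energy between the separate, relaxed molecules of the two sides at ωB97X-D/def2-SVP//B3LYP-D3(BJ)/def2-SVP in the gas phase. With B3LYP-D3(BJ)/def2-SVP as the reference, ωB97X-D/def2-SVP//B3LYP-D3(BJ)/def2-SVP gives a barrier, counted from the reactant at its lowest located minimum, that is 3.4 kcal/mol higher, in electronic energy in the gas phase.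

Next, the same structures again. Here the calculation shows a barrier of 22.2 kcal/mol in electronic energy above the reactant at its lowest located minimum at ωB97X-D/6-311+G(d,p)//B3LYP-D3(BJ)/def2-SVP in the gas phase. For the two sides there is a reaction energy that comes to 8.2 kcal/mol in electronic energy between the separate, relaxed molecules of the two sides at ωB97X-D/6-311+G(d,p)//B3LYP-D3(BJ)/def2-SVP in the gas phase. With B3LYP-D3(BJ)/def2-SVP as the reference, ωB97X-D/6-311+G(d,p)//B3LYP-D3(BJ)/def2-SVP gives a barrier, counted from the reactant at its lowest located minimum, that is 6.2 kcal/mol higher, in electronic energy in the gas phase.

Last comes one more pass over the same structures. The step now faces a barrier of 19.6 kcal/mol in electronic energy above the reactant at its lowest located minimum at B3LYP/6-31G(d)//B3LYP-D3(BJ)/def2-SVP in the gas phase. Reactant and products are separated by a reaction energy that comes to 5.5 kcal/mol in electronic energy between the separate, relaxed molecules of the two sides at B3LYP/6-31G(d)//B3LYP-D3(BJ)/def2-SVP in the gas phase. With B3LYP-D3(BJ)/def2-SVP as the reference, B3LYP/6-31G(d)//B3LYP-D3(BJ)/def2-SVP gives a barrier, counted from the reactant at its lowest located minimum, that is 3.6 kcal/mol higher, in electronic energy in the gas phase. Outside that comparison, ωB97M-V/def2-TZVP, which benchmarks usually find more accurate, gives this step a barrier of 26.8 kcal/mol and a reaction energy of +17.0 kcal/mol on the same geometries.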